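Which groups sit on the reacting atoms of `COC(=O)Oc1cccc[c:6]1[O:5][C:1](SC)=[S:3]>>COC(=O)Oc1cccc[c:6]1[S:3][C:1](SC)=[O:5]`? The step drawn here, read from left to right, is a 1,3 shift of an aryl group from oxygen to sulfur in O-aryl thiono compounds.

The reactant is a benzene ring with oxygen substituents on two neighbouring ring carbons. One of these oxygens is O5, which stands on C6. The other oxygen leads to a carbonyl carbon that bears a methoxy group, and this makes a methyl carbonate group on the ring carbon next to C6.

What lies beyond O5? The atom O5 links C6 to C1, a thiocarbonyl carbon. Three atoms surround C1: O5, the doubly bonded sulfur S3, and the sulfur of a methylthio group.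

Between which atoms does the aryl group shift? In the reactant, C6 is bonded to O5, and S3 is a terminal atom with C1 as its one neighbour. The atom C1 stands between O5 and S3.

Which bonds change? The C6-O5 bond breaks, and the C6-S3 bond forms. On the other side of the unit, O5-C1 rises to a double bond, and C1-S3 drops to a single bond.

What does each reacting atom bear in the product? The ring carbon C6 now carries sulfur. The atom C1 is a carbonyl carbon with O5 as its oxygen, flanked by two sulfurs: S3, the link to the ring, and the sulfur of the methylthio group.

The geometries come from B3LYP-D3(BJ)/def2-SVP; the barriers, electronic energies in the gas phase, count from the reactant at its lowest located minimum. 42.5 kcal/mol at B3LYP-D3(BJ)/def2-SVP, 43.1 kcal/mol at ωB97M-V/def2-TZVP: this step's barrier moves by +0.6 kcal/mol between the two. The median move among 253 steps of its class computed alike is +1.6 kcal/mol; eight of ten of those steps lie between +1.0 kcal/mol and +2.2 kcal/mol: this step lies under the lower end of that span. Take the barrier at B3LYP-D3(BJ)/def2-SVP of a next step computed alike and add the median of its class; the barrier at ωB97M-V/def2-TZVP should lie within 0.6 kcal/mol of that: eight of ten or more of the steps counted came within the allowance. This step's own barriers, 42.5 kcal/mol at B3LYP-D3(BJ)/def2-SVP and 43.1 kcal/mol at ωB97M-V/def2-TZVP, differ by 0.6 kcal/mol; once the median is added the distance is 1.0 kcal/mol (the sum: 44.1 kcal/mol): outside the allowance; here the barrier at B3LYP-D3(BJ)/def2-SVP taken as it is lies nearer than the sum. The 253 steps counted include this step.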